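`CO/[CH:9]=[CH:1]/[O:6][CH2:2][C:5]#[CH:4]>>CO[C@H:9]([CH:4]=[C:5]=[CH2:2])[CH:1]=[O:6]`

`CCOC(=O)/[CH:9]=[CH:1]/[O:6][CH2:2][C:5]#[CH:4]>>CCOC(=O)[C@H:9]([CH:4]=[C:5]=[CH2:2])[CH:1]=[O:6]`

The pair shown is made of two reactions of a single class: from left to right as drawn, a propargyl Claisen-type [3,3]-sigmatropic rearrangement to an allene each time.

The methoxy member and the ethoxycarbonyl member share one labelled chain on the left-hand side: C4 is triple-bonded to C5, C5 is joined to C2, C2 to O6, O6 to C1, and C1 is double-bonded to C9. On the right-hand side of each stands an aldehyde, with C1 as its carbon and O6 as its oxygen, and an allene made of C4, C5 and C2. Both aldehyde and allene are attached to C9, which also carries one hydrogen and is drawn as a stereocentre.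

In both reactions C9-C4 is the new bond, and O6-C2 is lost. C1-O6 rises to a double bond, and C2-C5 rises to a double bond. C9-C1 drops to a single bond. C5-C4, a triple bond on the left-hand side, is a double bond on the right-hand side.

The one changed group stands on C9. In the methoxy member it is a methoxy group, attached through its oxygen; in the ethoxycarbonyl member it is an ethyl ester group, attached through its carbonyl carbon. On each side of each reaction, that group sits directly on C9, an atom whose bonds change.

Reaction energies are ranked with their signs, the more negative being the lower, and not ranked at 1.0 kcal/mol or less apart; a reaction energy is, for both members, the difference between the reactant and the product, each at its lowest located minimum, left-hand side subtracted from right-hand side; the structures of reactants and products were optimised once, at B3LYP-D3(BJ)/def2-SVP, and both levels use them; the four reaction energies are electronic energies, computed for the gas phase.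

The reaction energies at B3LYP-D3(BJ)/def2-SVP are -23.7 kcal/mol (the methoxy member) and -15.9 kcal/mol (the ethoxycarbonyl member); the two differ by 7.8 kcal/mol, with the methoxy member the lower.

For the reaction energy at ωB97M-V/def2-TZVP the calculation returns -22.9 kcal/mol for the methoxy member and -15.7 kcal/mol for the ethoxycarbonyl member: the methoxy member is lower in reaction energy by 7.2 kcal/mol.

The difference, the ethoxycarbonyl member's reaction energy less the methoxy member's, is itself a reaction energy: that of a formal exchange, the ethoxycarbonyl member's reaction run forwards and the methoxy member's run backwards.

Putting ωB97M-V/def2-TZVP in place of B3LYP-D3(BJ)/def2-SVP shifts the methoxy member's reaction energy by +0.8 kcal/mol and the ethoxycarbonyl member's by +0.2 kcal/mol; the difference reads +7.8 kcal/mol at B3LYP-D3(BJ)/def2-SVP and +7.2 kcal/mol at ωB97M-V/def2-TZVP and so changes by 0.6 kcal/mol.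

In this class, where 79 pairs of 54 reactions are counted, the median sizes are 0.8 kcal/mol for the shift of a reaction energy and 0.7 kcal/mol for the change of a difference; in eight pairs out of ten the change stays at 1.4 kcal/mol or less; for the 69 pairs that can be ranked at B3LYP-D3(BJ)/def2-SVP, the ranking at ωB97M-V/def2-TZVP is the same in 65, reversed in none and too close to call in 4; this pair was itself counted.

On a further pair from this class, estimate the difference at ωB97M-V/def2-TZVP by the one at B3LYP-D3(BJ)/def2-SVP; eight times out of ten the two lie within 1.4 kcal/mol; the lower member stays the lower in 65 of 69 pairs that can be ranked; the 0.7 kcal/mol of a difference compares with 0.8 kcal/mol for a reaction energy on its own: the latter is larger, though not double; the accuracy of either level is not what these counts test.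

Carried over unchanged, this pair's difference would be off by 0.6 kcal/mol, within the 1.4 kcal/mol allowed; the methoxy member stays the lower member, at B3LYP-D3(BJ)/def2-SVP and at ωB97M-V/def2-TZVP.

How often such an estimate holds was counted on some computed cases of the class; for further cases it may hold less often.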